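Which bonds have to be made and broken in `O=[C:9]=[CH2:5].c1csc([C:3]#[CH:1])c1>>O=[C:9]1[CH2:5][CH:1]=[C:3]1c1cccs1`, and how far does its barrier depend on the kind of calculation?

As drawn, from left to right, this step is a [2+2] cycloaddition of a ketene with an alkyne to a cyclobutenone.

Two bonds have to be made: C5-C1 and C9-C3. No bond breaks as drawn. C5-C9 drops to a single bond. C3-C1, a triple bond in the alkyne, drops to a double bond.

Take the two molecules one at a time. The ketene `[CH2:5]=[C:9]=O` is a chain of three heavy atoms: oxygen is doubly bonded to C9, and C9 is doubly bonded to C5. C9 bears no hydrogen. C5 is a methylene end with two hydrogens. The alkyne `[CH:1]#[C:3]c1cccs1` has two different ends. C1 bears a single hydrogen. C3 bears a thiophene ring, attached through the ring carbon next to sulfur. That ring has five atoms, four carbons and one sulfur, and none of its bonds stands among those that change.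

Now pair the ends by their labels. Each new bond joins one ketene carbon to one alkyne carbon: the methylene carbon C5 goes to the hydrogen-bearing carbon C1, and C9 goes to the thiophene-bearing carbon C3.

The product `O=[C:9]1[CH2:5][CH:1]=[C:3]1c1cccs1` holds a new four-membered ring of C9, C5, C1 and C3. C9 is now a ring ketone carbon that keeps its oxygen, and C5 keeps its two hydrogens. The ring's one double bond joins C1, with its hydrogen, to C3, with the thiophene.

Counted from the separated molecules: electronic energies, gas phase, geometries from B3LYP-D3(BJ)/def2-SVP throughout.

31.1 kcal/mol at B3LYP/def2-SVP, 25.6 kcal/mol at B3LYP-D3(BJ)/def2-SVP: this step's barrier moves by -5.5 kcal/mol between the two.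

For that change the class's median is -5.9 kcal/mol over 65 steps computed alike; eight of ten lie between -7.9 kcal/mol and -4.7 kcal/mol; this step lies inside that span.

A next step of this class computed alike: its barrier at B3LYP/def2-SVP plus the class's median, give or take 2.0 kcal/mol, is what to expect at B3LYP-D3(BJ)/def2-SVP: it held in eight of ten or more of these steps.

On this step itself 31.1 kcal/mol with the median added gives 25.2 kcal/mol, 0.4 kcal/mol from the 25.6 kcal/mol at B3LYP-D3(BJ)/def2-SVP: within that allowance; with nothing added the two barriers lie 5.5 kcal/mol apart; this step is one of the 65 steps counted.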